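`NC1NC(=O)[NH:9][CH:1]=[CH:4]1`

The bonds to be made and changed are N9-C4 and C1-C4, in the reaction `NC1NC(=O)[NH:9][CH:1]=[CH:4]1>>N[C@H]1NC(=O)[N@@H+:9]2[CH-:1][C@H:4]12`. A carbon-nitrogen bond forms and a carbon-carbon double bond becomes a single bond: this step and the other members of its class, steps that start from one molecule, taken from a public data set and computed anew, share this pattern of bonds. In the steps of one class the same bonds change and the same ones share an atom; the members have at most 10 non-hydrogen atoms. The reactant is a six-membered cyclic urea with one carbon-carbon double bond in its ring, between C1 and C4. Of the two ring nitrogens, N9 bears one hydrogen and stands between the carbonyl carbon and C1. C1 and C4 each bear one hydrogen. Beyond C4 lies a saturated ring carbon with an amino group and a hydrogen, and this carbon is joined to the second ring nitrogen, itself bonded to the carbonyl carbon. C1 is the one atom between N9 and C4, so the new bond joins two neighbours of C1. At the saddle point the reacting atoms form a ring of three atoms. In the product N9-C4 is a new bond and C1-C4 drops to a single bond. The new bond closes a five-membered ring of N9, C4, the amino-bearing carbon, the second ring nitrogen and the carbonyl carbon. N9 now has four bonds, to the carbonyl carbon, C1, C4 and its hydrogen, and carries a formal positive charge. C1 bears one hydrogen and a formal negative charge, and C4 bears one hydrogen and is bonded to N9, C1 and the amino-bearing carbon. B3LYP-D3(BJ)/def2-SVP for energies, geometries and harmonic frequencies alike, an ideal gas at 298.15 K and 1 atm; in this class one molecule passes through the saddle point, and barriers count from the minimum at the reactant end of the path. Three terms lead from the electronic barrier to the free energy of activation: zero-point energy, thermal enthalpy, and minus the temperature times the entropy, each as a change. For this step the calculation gives 95.8 kcal/mol in electronic energy and 93.3 kcal/mol in free energy: its correction is -2.5 kcal/mol. Four in five of 77 counted steps of the class show a correction from -2.6 kcal/mol to 0.0 kcal/mol, median -1.3 kcal/mol; this step's correction lies inside that range. With only the electronic barrier of a further step in hand: take off 1.3 kcal/mol, keep 1.3 kcal/mol as margin; at least four of five counted steps lay inside. On this step the rule predicts 94.5 kcal/mol, the calculation finds 93.3 kcal/mol, 1.2 kcal/mol away, inside the margin.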